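Which bonds have to be made and broken in the step `O=C(C(F)(F)F)/[CH:7]=[CH:1]/[CH2:2][O:8][C:6](C(Cl)(Cl)Cl)=[NH:3]>>O=C(C(F)(F)F)[C@H:7]([NH:3][C:6](C(Cl)(Cl)Cl)=[O:8])[CH:1]=[CH2:2]`?

The step drawn here, read from left to right, is a [3,3]-sigmatropic rearrangement of an allylic imidate to an amide (the Overman type).

N3-C7 has to be made and O8-C2 has to be broken. In the reactant `[NH:3]=[C:6]([O:8][CH2:2]/[CH:1]=[CH:7]/C(=O)C(F)(F)F)C(Cl)(Cl)Cl`, O8 links C6 to C2, a methylene carbon. C6 carries a trichloromethyl group and a double bond to N3, which bears one hydrogen. C2 is joined to C1, and C1 is joined by a double bond to C7. C7 bears one hydrogen and a carbonyl group whose carbon also carries a trifluoromethyl group. The new bond N3-C7 joins the two ends of this chain, and O8-C2 breaks in the same step. C6-O8 rises to a double bond and N3-C6 drops to a single bond, which turns the imidate unit into an amide unit. At the other end of the chain, C2-C1 rises to a double bond and C1-C7 drops to a single bond. In the product `[CH2:2]=[CH:1][C@@H:7]([NH:3][C:6](=[O:8])C(Cl)(Cl)Cl)C(=O)C(F)(F)F`, C2 is a terminal methylene carbon, and C7 is a stereocentre that bears hydrogen, N3, C1 and the carbonyl group. At the saddle point the six reacting atoms form a ring in a chair, and the carbonyl group on C7 is s-cis: its oxygen lies on the same side of its bond to C7 as the double bond C1-C7.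

One level serves throughout, B3LYP-D3(BJ)/def2-SVP, and the energies are electronic; every structure stays as optimised in the gas phase; a solvent model changes the energy alone; the zero of every barrier is the reactant at its lowest located minimum.

This step has a barrier of 33.9 kcal/mol in the gas phase and one of 33.7 kcal/mol in a conductor-like polarizable continuum model of toluene, a shift of -0.2 kcal/mol with the change of medium.

With 395 steps of this class counted, the same change of medium shifts the barrier by -1.0 kcal/mol in the median, and by -1.7 kcal/mol to -0.2 kcal/mol in eight of ten; this step belongs to those counted and lies at the upper edge of that span.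

When a further step of the class is taken up, the estimate of the barrier in the conductor-like model of toluene is the value in the gas phase less 1.0 kcal/mol; the margin that goes with the estimate is 0.8 kcal/mol, the span's greatest distance from the median; that margin is on the change of medium alone; with 0.8 kcal/mol of margin on 1.0 kcal/mol, eight cases of ten share the sign of the shift, while its size runs from -1.7 kcal/mol to -0.2 kcal/mol.

With this step's own numbers the rule reads 33.9 kcal/mol less 1.0 kcal/mol, or 32.9 kcal/mol, while the conductor-like model of toluene gives 33.7 kcal/mol, a distance of 0.8 kcal/mol, inside the margin; had nothing been taken off, only 0.2 kcal/mol would lie between the two: this step is served better without the rule. With the geometries unchanged, a better level, ωB97M-V/def2-TZVP, gives this step a gas-phase barrier of 41.1 kcal/mol.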